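I begin with the drawing. The step as drawn: `C1N(CCN(C1)c1c2cc(OC[C:1]#[CH:8])ccc2ncn1)C.[N-:6]=[N+:7]=[N:9]C1CCCCC1>>c1cc(cc2c(ncnc12)N1CCN(CC1)C)OC[c:1]1[n:6][n:7][n:9](C2CCCCC2)[cH:8]1`.

I read the substrate. C8 is the terminal alkyne carbon and carries one hydrogen. C1 is its neighbour across the triple bond, and C1 carries a methylene group. That methylene group is bonded to an oxygen, and the oxygen sits on a fused ring system. The same ring system bears a methylpiperazine ring.

Now the cyclohexyl azide. N9 carries the cyclohexyl ring. N7 is the central nitrogen, drawn with a formal positive charge. N6 is the terminal nitrogen, drawn with a formal negative charge and bearing no group.

The reaction is a cycloaddition of an azide to a terminal alkyne that gives the 1,4-triazole.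

I write down the bond changes. C8-N9 forms. C1-N6 forms. So the hydrogen-bearing carbon pairs with the nitrogen that has the cyclohexyl ring, and the carbon with the methylene group pairs with the terminal nitrogen. Those two bonds close a five-membered ring. In the product, C8 keeps its hydrogen, C1 keeps its methylene group and N9 keeps its cyclohexyl ring. I also keep an eye on three drawn bonds: C8-C1, N9-N7 and N7-N6. Both energies and geometries were taken from OrbMol v2, a neural network potential. The potential stands in for ωB97M-V with def2-TZVPD. Energies and geometries both carry a correction from a small network taught on like steps at the potential's target DFT level.

That settles the structures. I go to the transition state. What are the lengths of the two new bonds there? C8-N9 in the transition state, 2.09 Å, is shorter than C1-N6, 2.20 Å.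

Next I want the electronic picture of the same structure. GFN2-xTB yielded both the charges and the Wiberg bond orders. What do the two new bonds show? I find a bond order of 0.28 for C8-N9 at the saddle and a bond order of 0.26 for C1-N6. And the alkyne bond? It has a bond order of 2.58 for C8-C1. On the azide side I note a bond order of 1.47 for N9-N7 and a bond order of 2.09 for N7-N6.

I move on to energy. How high is the barrier? Barriers are counted from the separate molecules, in gas-phase electronic energy. The calculation gives a 13.3 kcal/mol barrier. The barrier comes from one starting conformer.

One question remains: where does the step finish? For the whole step, the computed energies come to a reaction energy of -79.2 kcal/mol between the separated, relaxed molecules of the two sides.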